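The forecaster saw the structures, the bonds that change, the level, the medium and what was asked. It saw no number of the calculation. The reaction as drawn is `CN1[CH2:1][C:4](F)=[C:9](C)[CH2:3]1>>Cn1[cH:1][c:4](F)[c:9](C)[cH:3]1.[H][H]`. As drawn, from left to right, this step is a loss of dihydrogen from a five-membered ring (a 1,4-elimination across the ring). The reactant ring holds the nitrogen, C1, C4, C9 and C3. The nitrogen carries a methyl group and is bonded to C1 and C3. C4 bears the fluorine, C9 bears a methyl group, and the ring's double bond joins these two carbons. H1 stands on C1 and H3 stands on C3, the two carbons flanking the nitrogen. H1-C1 and C3-H3 break, and H1-H3 forms. In the ring of the product, C1-C4 and C9-C3 gain double-bond character, and C4-C9 drops to a single bond.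

The forecaster judged the step costly because two strong bonds to hydrogen would have to be stretched before H1-H3 was established. It reasoned that the two departing hydrogens would also have to approach each other across the ring. The forecaster argued that the nitrogen lone pair should pull the barrier down somewhat, and that the aromatic ring of the product should do the same. Fluorine on C4 and the methyl group on C9 should have only a modest net effect because neither carbon loses a hydrogen. The forecaster concluded with one figure for the barrier. It expected H1-C1 and C3-H3 to be stretched to a like degree. The forecaster reasoned that H1-C1 might break marginally more readily beside the slightly electron-poor carbon bearing the fluorine. That bond should be a touch shorter than C3-H3 at the transition state. The forecaster also reasoned that a step close to thermoneutral would have a central transition state.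

The geometry comes next. In the calculation the reactant has an H1-C1 distance of 1.12 Å at the reactant end of the path and a C3-H3 distance of 1.12 Å. The optimised transition state has an H1-C1 distance of 1.52 Å at the transition state, and the forecast of 1.49 Å for H1-C1 came out 0.03 Å too short, which counts as a hit. On the other side of the ring the same structure has a C3-H3 distance of 1.51 Å. The forecast of 1.52 Å for C3-H3 came out 0.01 Å too long, which counts as a hit. H1-C1 at the transition state, 1.52 Å, and C3-H3, 1.51 Å, are about the same. Between the two departing hydrogens lies an H1-H3 distance of 1.11 Å at the transition state, set against an H1-H3 distance of 0.76 Å at the product end of the path.

Distances alone leave open how much of each bond survives at the saddle point, and bond orders speak to that. The bond orders are of Wiberg's kind, in the IAO basis and the charges are IAO charges, at B3LYP-D3(BJ)/def2-SVP. The two bonds to the ring carbons show a bond order of 0.47 for H1-C1 at the transition state and a bond order of 0.48 for C3-H3, while the bond between the hydrogens shows a bond order of 0.41 for H1-H3. Within the ring the computed structure has a bond order of 1.18 for C1-C4 and a bond order of 1.18 for C9-C3, next to a bond order of 1.57 for C4-C9. The charges on the two hydrogens can be read from one end of the climb to the saddle point. H1 carries 0.10 e on H1 at the reactant end of the path and then -0.02 e on H1 at the transition state. H3 carries 0.09 e on H3 at the reactant end of the path and then -0.03 e on H3 at the transition state.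

The course of the path is the next question. The path has a single stage, and along the path H1-C1 and C3-H3 change together. In the same way, along the path H1-C1 and H1-H3 change together. How far has each bond come at the saddle point? H1-C1 has made 49% of its change in bond order at the transition state, and C3-H3 has made 48% of its change in bond order. For the bond between the hydrogens, H1-H3 has made 41% of its change in bond order. The structure has a synchronicity of 0.94 at the transition state. On average the three forming and breaking bonds stand at 46% of their change in bond order at the transition state. The blind forecast that the transition state would be central holds: the transition state is central.

The energies remain. Unless something else is named, an energy here is an enthalpy at M06-2X/def2-TZVP on geometries from B3LYP-D3(BJ)/def2-SVP in the gas phase, and a barrier is counted from the reactant at its lowest located minimum. For the overall step the calculation gives a 3.4 kcal/mol reaction energy in enthalpy between the separate, relaxed molecules of the two sides at M06-2X/def2-TZVP//B3LYP-D3(BJ)/def2-SVP in the gas phase. The climb to the transition state comes to a 47.1 kcal/mol barrier in enthalpy above the reactant at its lowest located minimum at M06-2X/def2-TZVP//B3LYP-D3(BJ)/def2-SVP in the gas phase. The blind forecast of 40.0 kcal/mol for the barrier in enthalpy above the reactant at its lowest located minimum at M06-2X/def2-TZVP//B3LYP-D3(BJ)/def2-SVP in the gas phase came out 7.1 kcal/mol too low.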